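Which bonds are made and broken in the step `C[C:3](=[O:6])/[CH:7]=[C:2](/c1cccc(C#N)c1)[CH3:5]>>C/[C:3]([OH:6])=[CH:7]/[C:2](c1cccc(C#N)c1)=[CH2:5]`, and what stands on each side of it? The bond H5-O6 has to be made and the bond H5-C5 has to be broken. The step drawn here, read from left to right, is a [1,5] sigmatropic shift of hydrogen from a methyl group, cis to the carbonyl group, to the oxygen of an enone or enal, giving a dienol. The left side is one neutral molecule, an enone: C3 is the carbonyl carbon, O6 the carbonyl oxygen, C7 and C2 the two alkene carbons, and C5 the methyl carbon that holds H5. The right side is also one neutral molecule, a dienol, in which O6 is a hydroxyl oxygen and C5 a methylene end. Read along the chain, the reacting atoms run C5, C2, C7, C3, O6, with H5 at the C5 end on the left and at the O6 end on the right. In the drawing, C5-C2 rises to a double bond and C7-C3 rises to a double bond. C2-C7 drops to a single bond, and C3-O6 drops to a single bond. C2 bears a phenyl ring with a cyano group in the meta position, and C3 bears a methyl group. Energies, geometries and harmonic frequencies alike come from B3LYP-D3(BJ)/def2-SVP, gas phase; both reaction energies are taken between the reactant and the product, each at its lowest located minimum, the reactant side's energy being taken off the product side's; the class is one in which one molecule becomes another. The correction of this step is +0.5 kcal/mol: its reaction energy is 9.9 kcal/mol in electronic energy and 10.4 kcal/mol with zero-point energy. The correction is a change in zero-point energy, the energy that every vibration keeps even at absolute zero: no molecule is gained or lost here, so the correction reflects stiffer or softer vibrations, not more or fewer of them. Class aside, over 14,077 computed steps in which one molecule becomes another, none larger than 26 non-hydrogen atoms, the corrections have their median at 0.0 kcal/mol; -0.9 kcal/mol to +1.8 kcal/mol holds four in five; a step of an unknown class can go by its electronic reaction energy alone, give or take 1.8 kcal/mol. Narrowed to this class (153 counted steps) the median correction is +0.8 kcal/mol and four in five fall between +0.5 kcal/mol and +1.0 kcal/mol; this step lies at the lower end of that range. The class's rule gives a further step's reaction energy with zero-point energy as its electronic reaction energy plus 0.8 kcal/mol, give or take 0.3 kcal/mol, that range's farthest reach from its median; it is the correction's spread that the margin measures: how accurate the reaction energy is at this level is another matter. Worked on this step, the rule by the count of molecules keeps 9.9 kcal/mol; computed: 10.4 kcal/mol; 0.5 kcal/mol apart, inside the count's margin of 1.8 kcal/mol. The class's rule on this step: 9.9 kcal/mol plus 0.8 kcal/mol gives 10.7 kcal/mol, 0.3 kcal/mol from the computed 10.4 kcal/mol, inside the class's margin of 0.3 kcal/mol; here the class's rule comes nearer.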